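The reaction `C[Si:7](C)(C)[C@H:2]1[CH:1]=[CH:3][CH:4]=[C:5]1C(=O)C(F)(F)F>>C[Si:7](C)(C)[C@@H:1]1[CH:2]=[C:5](C(=O)C(F)(F)F)[CH:4]=[CH:3]1` asks for two changes at silicon: the bond Si7-C1 forms and the bond Si7-C2 breaks. As drawn, from left to right, this step is a [1,5]-sigmatropic shift of a silyl group around a cyclopentadiene ring.

The drawn reactant is a five-membered carbon ring in which C2 carries the trimethylsilyl group and one hydrogen, with C1 and C5 as its two ring neighbours. C5 bears the trifluoroacetyl group. The two ring double bonds lie at C1-C3 and C4-C5. Both have to give way: C1-C3 drops to a single bond and C4-C5 drops to a single bond, while C2-C5 rises to a double bond and C3-C4 rises to a double bond. In the drawn product, C1 carries silicon and one hydrogen, and the trifluoroacetyl group stays on C5, now a carbon of the double bond to C2.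

The saddle point and the minima on both sides were optimised at B3LYP-D3(BJ)/def2-SVP in gas phase, and every other level is a single point on those geometries. How high is the barrier on these structures? What does each of the other levels give, and how far does each result stand from the one at the geometry's own level?

What follows is electronic energy at B3LYP-D3(BJ)/def2-SVP in the gas phase wherever nothing else is named, with each barrier counted from the reactant at its lowest located minimum. The passage of silicon from C2 to C1 faces a barrier in electronic energy above the reactant at its lowest located minimum at B3LYP-D3(BJ)/def2-SVP in the gas phase that comes to 13.5 kcal/mol. One single point on those structures yields a barrier in electronic energy above the reactant at its lowest located minimum at B3LYP/def2-SVP//B3LYP-D3(BJ)/def2-SVP in the gas phase that comes to 13.8 kcal/mol. Another returns a barrier in electronic energy above the reactant at its lowest located minimum at ωB97X-D/def2-SVP//B3LYP-D3(BJ)/def2-SVP in the gas phase that comes to 13.5 kcal/mol. Beside it stands a barrier in electronic energy above the reactant at its lowest located minimum at ωB97X-D/6-311+G(d,p)//B3LYP-D3(BJ)/def2-SVP in the gas phase that comes to 13.7 kcal/mol. The series continues with a barrier in electronic energy above the reactant at its lowest located minimum at M06-2X/6-311+G(d,p)//B3LYP-D3(BJ)/def2-SVP in the gas phase that comes to 11.5 kcal/mol. It closes with a barrier in electronic energy above the reactant at its lowest located minimum at M06-2X/def2-TZVP//B3LYP-D3(BJ)/def2-SVP in the gas phase that comes to 11.4 kcal/mol.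

Now the two ends of the path. The reactant is `C[Si:7](C)(C)[C@H:2]1[CH:1]=[CH:3][CH:4]=[C:5]1C(=O)C(F)(F)F`, and the product `C[Si:7](C)(C)[C@H:1]1[CH:3]=[CH:4][C:5](C(=O)C(F)(F)F)=[CH:2]1` carries silicon on C1. These two structures are separated by a reaction energy in electronic energy between the separate, relaxed molecules of the two sides at B3LYP-D3(BJ)/def2-SVP in the gas phase that comes to 3.2 kcal/mol. A single point on these minima returns a reaction energy in electronic energy between the separate, relaxed molecules of the two sides at B3LYP/def2-SVP//B3LYP-D3(BJ)/def2-SVP in the gas phase that comes to 2.1 kcal/mol. Another supplies a reaction energy in electronic energy between the separate, relaxed molecules of the two sides at ωB97X-D/def2-SVP//B3LYP-D3(BJ)/def2-SVP in the gas phase that comes to 2.2 kcal/mol. Beside it stands a reaction energy in electronic energy between the separate, relaxed molecules of the two sides at ωB97X-D/6-311+G(d,p)//B3LYP-D3(BJ)/def2-SVP in the gas phase that comes to 1.9 kcal/mol. The series continues with a reaction energy in electronic energy between the separate, relaxed molecules of the two sides at M06-2X/6-311+G(d,p)//B3LYP-D3(BJ)/def2-SVP in the gas phase that comes to 2.0 kcal/mol. It closes with a reaction energy in electronic energy between the separate, relaxed molecules of the two sides at M06-2X/def2-TZVP//B3LYP-D3(BJ)/def2-SVP in the gas phase that comes to 1.7 kcal/mol.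

How far, then, does each barrier stand from the one at the geometry's own level? The dispersion term comes in as an item of its own. At B3LYP-D3(BJ)/def2-SVP, in electronic energy, the D3(BJ) dispersion term moves the barrier, counted from the reactant at its lowest located minimum, by 0.3 kcal/mol, which counts as about the same. Among the single points, going from B3LYP-D3(BJ)/def2-SVP to ωB97X-D/def2-SVP//B3LYP-D3(BJ)/def2-SVP, in electronic energy in the gas phase, moves the barrier, counted from the reactant at its lowest located minimum, by 0.0 kcal/mol, which counts as about the same. Beside this entry, going from B3LYP-D3(BJ)/def2-SVP to ωB97X-D/6-311+G(d,p)//B3LYP-D3(BJ)/def2-SVP, in electronic energy in the gas phase, moves the barrier, counted from the reactant at its lowest located minimum, by 0.2 kcal/mol, which counts as about the same. The series continues: going from B3LYP-D3(BJ)/def2-SVP to M06-2X/6-311+G(d,p)//B3LYP-D3(BJ)/def2-SVP, in electronic energy in the gas phase, lowers the barrier, counted from the reactant at its lowest located minimum, by 2.0 kcal/mol. At its close, going from B3LYP-D3(BJ)/def2-SVP to M06-2X/def2-TZVP//B3LYP-D3(BJ)/def2-SVP, in electronic energy in the gas phase, lowers the barrier, counted from the reactant at its lowest located minimum, by 2.1 kcal/mol.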